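`C/[CH:6]=[CH:8]\N.C[C:4](N)=[O:3]>>C[C@@:4]1(N)[O:3][C@@H:8](N)[C@H:6]1C`. What changes in this step is this: a carbon-carbon bond forms, a carbon-oxygen bond forms, a carbon-carbon double bond becomes a single bond and a carbon-oxygen double bond becomes a single bond; the class of this step holds steps that start from two molecules, taken from a public data set and computed anew, that share one pattern of such changes with it. In the steps of one class the same bonds change and the same ones share an atom; the members have at most 10 non-hydrogen atoms. C4-C6 and O3-C8 are the two bonds to be made, and none has to be broken outright: C8-C6 drops to a single bond, and C4-O3 drops to a single bond. The carbon-carbon double bond belongs to an enamine, `C/[CH:6]=[CH:8]\N`. In this molecule C6 bears a methyl group and one hydrogen, C8 bears an amino group and one hydrogen, and the drawing places the methyl and amino groups on the same side of C8-C6. The carbon-oxygen double bond belongs to acetamide, `C[C:4](N)=[O:3]`, in which C4 bears a methyl group and an amino group and O3 is bonded to C4 alone. Each new bond joins an atom of one molecule to an atom of the other, so a ring closes. The product `C[C@@H:6]1[C@H:8](N)[O:3][C@@:4]1(C)N` is an oxetane, and its four-membered ring consists of C4, O3, C8 and C6. It is drawn as a single stereoisomer, with the configuration specified at C4, C6 and C8. Barriers from the separated molecules, in electronic energy, in the gas phase, on geometries optimised at B3LYP-D3(BJ)/def2-SVP. This step's barrier is 52.2 kcal/mol at B3LYP/def2-SVP and 45.2 kcal/mol at B3LYP-D3(BJ)/def2-SVP: it moves by -7.0 kcal/mol. Over 193 steps of the class, computed alike, that change has a median of -5.7 kcal/mol; its middle eight tenths run from -7.1 kcal/mol to -4.8 kcal/mol: this step lies inside that span. For a next step of this class computed alike, add the class's median to its barrier at B3LYP/def2-SVP and allow 1.4 kcal/mol either way for the barrier at B3LYP-D3(BJ)/def2-SVP: in the class itself that held for eight of ten or more of the steps. This step's own barriers, 52.2 kcal/mol at B3LYP/def2-SVP and 45.2 kcal/mol at B3LYP-D3(BJ)/def2-SVP, differ by 7.0 kcal/mol; the class's median added gives a sum of 46.5 kcal/mol, 1.3 kcal/mol away: within the allowance. This step belongs to the 193 steps counted.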